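At the reactant end of the path, before any bond has started to change, one bicyclic molecule stands on the left of the step and two molecules stand on the right: `CC(C)[C@@H]1[C@@H]([N+](=O)[O-])[C@H:1]2[CH:3]=[CH:2][C@@H:9]1[N:6]=[N:7]2>>CC(C)[C@@H]1[C@@H]([N+](=O)[O-])[CH:1]=[CH:3][CH:2]=[CH:9]1.[N:6]#[N:7]`. The step drawn here, read from left to right, is a retro-Diels-Alder loss of dinitrogen from the bicyclic adduct of an azine and an alkene.

The reactant, `CC(C)[C@@H]1[C@@H]([N+](=O)[O-])[C@H:1]2[CH:3]=[CH:2][C@@H:9]1[N:6]=[N:7]2`, has two bridgehead carbons, C1 and C9, each carrying one hydrogen. Three bridges of two atoms each join them. In the first, C3 and C2 share a carbon-carbon double bond. In the second, N6 and N7 share a nitrogen-nitrogen double bond. The third is a saturated bridge of two carbons that carry no labels. All three rings of the bicycle are six-membered. C9 is bonded to N6, to C2 and to one carbon of the saturated bridge; C1 is bonded to N7, to C3 and to the other carbon of that bridge.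

The substituents stand on the saturated bridge. The carbon bonded to C1 bears the nitro group, and the carbon bonded to C9 bears the isopropyl group. Each of these two carbons also keeps one hydrogen. Neither bridgehead carries a substituent of its own, and C3 and C2 carry one hydrogen each, while N6 and N7 carry nothing beyond their ring bonds. The two bridgeheads therefore differ in their neighbours as drawn: C9 stands beside the isopropyl-bearing carbon, and C1 stands beside the nitro-bearing carbon.

Two bonds break in this step, C9-N6 and N7-C1, and these are the two links of the nitrogen bridge to the bridgeheads. The drawing shows no bond forming between atoms that were unbonded. The nitrogen bridge leaves as `[N:6]#[N:7]`, and N6-N7 becomes the triple bond of that molecule. What remains is the six-membered carbon ring `CC(C)[C@H]1[CH:9]=[CH:2][CH:3]=[CH:1][C@@H]1[N+](=O)[O-]`. In it, C9-C2 gains double-bond character, C1-C3 gains double-bond character, and C3-C2 drops to a single bond. C1, C3, C2 and C9 now make a run of four carbons with a double bond at each end. The nitro-bearing and isopropyl-bearing carbons stay saturated and close the ring, each holding its group.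

A bond's progress is the share made of its change in Wiberg bond order from end to end of the path; the energies, electronic, in the gas phase, at B3LYP-D3(BJ)/def2-SVP, count from the minimum at the reactant end of the path. 6.0 kcal/mol is the barrier, -37.1 kcal/mol the reaction energy. The saddle point has C9-N6 at 1.77 Å (bond order 0.63) and N7-C1 at 1.86 Å (bond order 0.57). At the saddle point the two breaking bonds have come 35% of their way on the mean; its class, 376 steps computed alike, has a median of 39%, with eight of ten from 36% to 42%: this step lies at the lower edge of that span, within a point of its end. Up to a reaction energy of -35.3 kcal/mol, their median, these steps make up the more downhill half, with saddle points at a median of 38%; the other half at 39%: within a point of each other: in this class the two halves do not part; this step is of the more downhill half. Three classes, computed alike and ordered by their median reaction energies, each with that median and, behind it, the median of how far the bonds have come at its saddle points: this step's own class, 376 steps: -35.3 kcal/mol, 39%; 407 steps of the kind a 1,3-dipolar cycloaddition of a nitrone to an alkene: -20.2 kcal/mol, 39%; 36 steps of the kind a [2+2] cycloreversion of a beta-lactam to an alkene and an isocyanate: +13.8 kcal/mol, 66%. On a next step of this step's class allow for 3 points to either side of the class's median: eight of ten or more of its steps lie within that.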